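Student: In the step `[H]/N=[CH:8]\[C:7](C(C)(C)O)=[CH:3]/[O:6]N>>CC(C)(O)[C:7]#[CH:3].[H]/N=[CH:8]\[O:6]N`, which bonds have to change, and how high is the barrier?

Tutor: C8-O6 has to be made, and C7-C8 and C3-O6 have to be broken. The steps of one class all share one pattern of changing bonds between the same elements; in this step a carbon-oxygen bond forms, a carbon-carbon bond breaks, a carbon-oxygen bond breaks and a carbon-carbon double bond becomes a triple bond; the members are steps that start from one molecule, taken from a public data set and computed anew. Membership goes by the changing bonds and by which of them share an atom, not by what else the molecule bears; the largest member has 10 non-hydrogen atoms.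

Let us read the reactant `[H]/N=[CH:8]\[C:7](=[CH:3]/[O:6]N)C(C)(C)O` atom by atom. It is a single open-chain molecule built round the double bond between C7 and C3. C3 bears one hydrogen and O6, and O6 bears an amino group, which places the oxygen between C3 and a nitrogen, with a single bond to each. C7 bears two carbon substituents. One is C8, which carries one hydrogen and a double bond to an imine nitrogen with a hydrogen of its own. The other is a tertiary alcohol carbon, with a hydroxyl group and two methyl groups on it. Trace the drawn bonds from O6 through C3 and C7 to C8 and you have a chain of four atoms, and the bond to be made joins its two ends. At the saddle point these reacting atoms form a ring of four atoms.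

C7-C3 rises to a triple bond. The step ends in two molecules. The alkyne `[CH:3]#[C:7]C(C)(C)O` is new by that triple bond: C3 now bears its hydrogen and C7 the alcohol carbon. The other product, `[H]/N=[CH:8]\[O:6]N`, is new by the bond between C8 and O6: C8 now bears its hydrogen, the imine nitrogen and O6, and O6 bears C8 and the amino group.

The two barriers told here count from the minimum at the reactant end of the path; in this class one molecule passes through the saddle point; all at B3LYP-D3(BJ)/def2-SVP, geometries and harmonic frequencies too, as an ideal gas at 298.15 K and 1 atm. A free energy of activation holds more than the electronic barrier: the changes in zero-point energy and thermal enthalpy, and the entropy change times minus the temperature. The electronic barrier of this step, 85.3 kcal/mol, becomes 81.6 kcal/mol in free energy: the correction amounts to -3.7 kcal/mol. By itself the entropy term is -0.2 kcal/mol: on one molecule's way to the saddle point, translation and nearly all rotation stay as they were. Counted over 78 of the class's steps, the correction has a median of -3.0 kcal/mol; the middle four fifths reach from -4.5 kcal/mol to -2.0 kcal/mol; the step told here lies inside that range. An estimate for a further step of the class: its electronic barrier with 3.0 kcal/mol taken off, give or take 1.5 kcal/mol; at least four counted steps in five bear that out. Here: 85.3 kcal/mol less 3.0 kcal/mol leaves 82.3 kcal/mol, against 81.6 kcal/mol computed: 0.7 kcal/mol apart, inside the margin.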